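`[F:4][C:8][F:5].CC(C)(c1ccc(F)cc1)[C:2]#[CH:7]`

The bonds at issue in this step are C8-C7, C8-C2 and C7-C2, and the labelled atoms stand as follows in `[F:4][C:8][F:5].CC(C)(c1ccc(F)cc1)[C:2]#[CH:7]>>CC(C)(c1ccc(F)cc1)[C:2]1=[CH:7][C@:8]1([F:4])[F:5]`. As drawn, from left to right, this step is an addition of a singlet carbene to an alkyne (a cyclopropene forms).

One partner, `[F:4][C:8][F:5]`, is difluorocarbene: a lone carbon, C8, that carries F4 and F5 and nothing else, with two bonds in all as drawn. The other partner, `[CH:7]#[C:2]C(C)(C)c1ccc(F)cc1`, is a terminal alkyne whose triple bond joins C7 and C2. C7 is the end of the chain and carries one hydrogen. C2 carries no hydrogen; its substituent is a quaternary carbon that bears two methyl groups and a para-fluorophenyl ring. The fluorine atom on that ring has no label, and no bond of the ring changes in this step. Neither C7 nor C2 bears a halogen, and the two fluorine atoms at the reacting centre both stand on C8.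

Two bonds form, C8-C7 and C8-C2, and both end at the one carbon C8. No bond breaks as drawn. C7-C2 is drawn as a triple bond on the left of the arrow and as a double bond on the right. Every atom of the two reactants reappears in the single product, `CC(C)([C:2]1=[CH:7][C:8]1([F:4])[F:5])c1ccc(F)cc1`. New in it is a three-membered ring of C2, C7 and C8, in which C8 has four single bonds, to C2, C7, F4 and F5, while C7 still bears its hydrogen and C2 its quaternary carbon substituent.

Barriers from the separated molecules, in electronic energy, in the gas phase, on geometries optimised at B3LYP-D3(BJ)/def2-SVP. This step's barrier reads 5.7 kcal/mol at B3LYP-D3(BJ)/def2-SVP and 12.2 kcal/mol at ωB97M-V/def2-TZVP, a move by +6.5 kcal/mol. For that change the class's median is +6.7 kcal/mol over 30 steps computed alike; eight of ten lie between +5.7 kcal/mol and +7.3 kcal/mol; this step lies inside that span. Add the class's median to a barrier at B3LYP-D3(BJ)/def2-SVP: in eight of ten or more of these steps the sum lay within 1.0 kcal/mol of the barrier at ωB97M-V/def2-TZVP; on a next step of the class allow for as much. This step's own sum, 12.4 kcal/mol, misses its barrier at ωB97M-V/def2-TZVP by 0.2 kcal/mol: within the allowance; without the median added the miss is 6.5 kcal/mol; this step is itself among the 30 steps counted.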